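`C[C:9](C)(C(=O)C(F)(F)F)[C:8](=O)[N:6]=[N+:2]=[N-:5]>>C[C:9](C)(C(=O)C(F)(F)F)[N:6]=[C:8]=O.[N:2]#[N:5]`

`C[C:9](C)(OC(F)(F)F)[C:8](=O)[N:6]=[N+:2]=[N-:5]>>C[C:9](C)(OC(F)(F)F)[N:6]=[C:8]=O.[N:2]#[N:5]`

One class holds both reactions shown: taken from left to right as drawn, either one is a Curtius rearrangement.

The single change between the two structures is the group on C9: a trifluoroacetyl group in the trifluoroacetyl member, a trifluoromethoxy group in the trifluoromethoxy member. Left-hand side of each: one molecule, an acyl azide. C9 carries that group and two methyl groups and is bonded to the carbonyl carbon C8, and C8 is bonded to the azide chain N6, N2, N5. Right-hand side of each: two molecules, an isocyanate and a nitrogen molecule made of N2 and N5. In the isocyanate, C9 is bonded to N6, and N6 to C8. Bond bookkeeping, good for both members: C9-N6 is the new bond. C9-C8 breaks, and N6-N2 breaks. C8-N6 rises to a double bond. N2-N5 is drawn double on the left-hand side and triple on the right-hand side. Now the changed group. It sits directly on C9 on both sides, and C9 is an atom whose bonds change. The trifluoroacetyl member attaches it through its carbonyl carbon, the trifluoromethoxy member through its oxygen. None of the group's own bonds change.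

Two reaction energies within 1.0 kcal/mol of each other are too close to call; otherwise the more negative one is named as the lower; a reaction energy is, for both members, the difference between the separate, relaxed molecules of the two sides, left-hand side subtracted from right-hand side; reactants and products keep the structures optimised at B3LYP-D3(BJ)/def2-SVP, at whichever level their energy is computed; gas phase and electronic energy are common to the four reaction energies.

Taken at B3LYP/def2-SVP, the reaction energy is -47.9 kcal/mol in the trifluoroacetyl member's case and -51.4 kcal/mol in the trifluoromethoxy member's: the trifluoromethoxy member is lower in reaction energy by 3.5 kcal/mol.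

The reaction energies at B3LYP-D3(BJ)/def2-SVP are -44.2 kcal/mol (the trifluoroacetyl member) and -48.0 kcal/mol (the trifluoromethoxy member), so that the trifluoromethoxy member lies 3.8 kcal/mol lower.

The difference, the trifluoromethoxy member's reaction energy less the trifluoroacetyl member's, is itself a reaction energy: that of a formal exchange, the trifluoromethoxy member's reaction run forwards and the trifluoroacetyl member's run backwards.

As the level changes, the trifluoroacetyl member's reaction energy shifts by +3.7 kcal/mol, the trifluoromethoxy member's by +3.4 kcal/mol; the difference reads -3.5 kcal/mol at B3LYP/def2-SVP and -3.8 kcal/mol at B3LYP-D3(BJ)/def2-SVP and so changes by 0.3 kcal/mol.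

The count for this class covers 297 pairs built from 203 reactions: signs aside, the median is 3.1 kcal/mol for a reaction energy's shift and 0.3 kcal/mol for a difference's change, and 1.0 kcal/mol bounds the change in eight pairs out of ten; ranking is possible at B3LYP/def2-SVP for 145 pairs: at B3LYP-D3(BJ)/def2-SVP the ranking comes out the same in 126, opposite in none, too close to call in 19; this pair was itself counted.

Looking ahead to the next pair of this class, the difference at B3LYP-D3(BJ)/def2-SVP can be put equal to the one at B3LYP/def2-SVP, a rule that is off by 1.0 kcal/mol or less eight times out of ten; the lower member stays the lower in 126 of 145 pairs that can be ranked; one reaction energy alone shifts by 3.1 kcal/mol in the median, at least double the 0.3 kcal/mol of a difference; the 1.0 kcal/mol reflects how the differences scatter, not how accurate either level is.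

Carried over unchanged, this pair's difference would be off by 0.3 kcal/mol, within the 1.0 kcal/mol allowed; the ranking is the same both times: the trifluoromethoxy member lies lower at B3LYP/def2-SVP and at B3LYP-D3(BJ)/def2-SVP.

How often such an estimate holds was counted on some computed cases of the class; for further cases it may hold less often.

For steps of this kind the more reliable ωB97M-V/def2-TZVP puts the reaction energy about 9 kcal/mol lower than B3LYP-D3(BJ)/def2-SVP does.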